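Look at `CC(=O)[N-:2]/[N+:7](C)=[N:8]/C(F)F.FC(F)(F)[C:9]#[CH:4]>>CC(=O)[N:2]1[N:7](C)[N:8](C(F)F)[CH:4]=[C:9]1C(F)(F)F` and name the bonds you have to make: N8-C4 and N2-C9, two new single bonds. The step drawn here, read from left to right, is a 1,3-dipolar cycloaddition of an azimine to an alkyne. And which bonds have to be broken outright? None, as drawn. N8-N7 drops to a single bond, and the triple bond between C4 and C9 becomes a double bond.

Take the azimine. Read along its chain and you meet three nitrogens in a row: N2, N7 and N8. N2 carries the formal negative charge and an acetyl group. N7 carries the formal positive charge and a methyl group, and it has a single bond to N2 and a double bond to N8. N8, at the other end of the chain, bears a difluoromethyl group.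

Now the alkyne, which is a terminal one. Its two carbons are C4 and C9. C4 carries a hydrogen, and C9 carries a trifluoromethyl group.

Which ends meet? N8, with its difluoromethyl group, bonds to C4, the carbon with the hydrogen. N2, with its acetyl group, bonds to C9, the carbon with the trifluoromethyl group. At the saddle point the reacting atoms form a ring of five atoms.

What do you have at the end? The product is a ring of five atoms, three nitrogens in a row and two carbons, and you will find no formal charges on it. N7 keeps its methyl group and is now a neutral nitrogen with three single bonds.

Electronic energies in the gas phase, barriers from the separated molecules; both levels on geometries from B3LYP-D3(BJ)/def2-SVP. The barrier of this step: 12.6 kcal/mol at B3LYP/def2-SVP; 4.8 kcal/mol at B3LYP-D3(BJ)/def2-SVP; the move, -7.8 kcal/mol. That move has a median of -8.8 kcal/mol in its class (255 steps computed alike) and runs from -10.2 kcal/mol to -7.4 kcal/mol in eight of ten: this step lies inside that span. In eight of ten or more of these steps the class's median, added to the barrier at B3LYP/def2-SVP, gave the barrier at B3LYP-D3(BJ)/def2-SVP to within 1.4 kcal/mol: on a next step of the class computed alike allow for that much. Tried on this step: 3.8 kcal/mol expected, 4.8 kcal/mol found at B3LYP-D3(BJ)/def2-SVP: off by 1.0 kcal/mol, inside the allowance. On the same geometries the more reliable ωB97M-V/def2-TZVP gives this step a barrier of 12.3 kcal/mol.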